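On seeing `C=[C:9](N)[O:4][C:5](=O)[N:6](C)C` beside its products `C=[C:9](N)[N:6](C)C` and `O=[C:5]=[O:4]`, the forecaster thought of a ring of four reacting atoms, C9, O4, C5 and N6. The forecaster reasoned that an arrangement of this size should be costly. It reasoned that attack at an unsaturated carbon would add to the cost, so that the barrier should be high. Against this the forecaster argued that the amino group on C9 could stabilise positive charge at that carbon as O4 departs, and that this help should take something off the barrier. The forecaster thought that the lone pair on N6 would have to turn out of conjugation with the carbonyl group before it could reach C9, and that this turn would cost energy. Weighing these effects, the forecaster concluded that the barrier should lie at the low edge of what it thought usual for such rings.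

For the geometry the forecaster reasoned from the same amino group. It expected C9-O4 to be stretched a good deal beyond its reactant value at the saddle point. The N6-C9 contact was expected to be still long there, and the forecaster thought that the ring would limit how widely these two atoms could be separated. The forecaster judged that both of these bonds would be about equally changed, and it argued that a small energy difference between the two sides should go with this. From that the forecaster inferred that the transition state would be central.

What the drawn structures say is plain. In the reactant C9 carries a methylene group, an amino group and O4, and O4 is tied through C5 to N6, which bears two methyl groups. In the products N6 sits on C9, so N6-C9 forms, while C9-O4 breaks and N6-C5 breaks. C5 and O4 belong to the triatomic product, where C5-O4 rises to a double bond.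

The saddle point and the energies are the RGD1 data set's: electronic energies at B3LYP-D3/TZVP in the gas phase, each side as the set optimised it, each molecule on its own. The set assigned the saddle point to this reaction with a trained classifier and reports no path followed from it at a DFT level. Bond orders (Wiberg, IAO basis) and IAO charges are ours, at B3LYP-D3(BJ)/def2-SVP on the set's geometries.

The geometry of the ring comes up before the energies. The optimised saddle point has N6-C9 measuring 1.96 Å at the transition state. For this contact, the forecast of 2.00 Å for N6-C9 was 0.04 Å too long, which counts as a hit. The bond to the departing oxygen appears as C9-O4 measuring 1.78 Å. The forecast of 1.95 Å for C9-O4 was 0.17 Å too long. The remaining breaking bond of the ring is found as N6-C5 measuring 1.49 Å.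

The energies are next. In the calculation the step has a reaction energy that comes to -4.3 kcal/mol. The back reaction faces a 57.2 kcal/mol reverse barrier above the separate products. In the forward direction the saddle point stands as a 52.9 kcal/mol barrier above the reactant. On that height, the blind forecast of 50.0 kcal/mol for the barrier was 2.9 kcal/mol too low.

The bond orders tell how much each bond has changed at the saddle point. Among them are N6-C9 with a bond order of 0.42 at the transition state and C9-O4 with a bond order of 0.48. The other two ring bonds appear as N6-C5 with a bond order of 0.85 and C5-O4 with a bond order of 1.27. As shares of the whole change, N6-C9 has made 38% of its change in bond order, and C9-O4 has made 50% of its change in bond order. For the third bond, N6-C5 has made 27% of its change in bond order. C9-O4 is further along than N6-C5 at the transition state. The three forming and breaking bonds have made 38% of their change in bond order on average at the transition state. As to where the saddle point lies between the two sides, the blind forecast that the transition state would be central does not hold: the transition state is early.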